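Bonds to track in `C1CC12[CH2:7][N:8]1[CH2:3][C@H:6]21>>C1CC12[CH2:7][C@@H:6]2[N:8]=[CH2:3]`: C6-C7, C3-C6, N8-C7 and C3-N8. The steps classed with this one are steps that start from one molecule, taken from two public data sets and computed anew; they share one pattern of bonds with it: a carbon-carbon bond forms, a carbon-carbon bond breaks, a carbon-nitrogen bond breaks and a carbon-nitrogen single bond becomes a double bond. For the class it counts which bonds change and which of them share an atom, nothing else in the molecule; no member has more than 10 non-hydrogen atoms.

The reactant is a neutral fused bicycle with a spiro ring on it. N8 is a bridgehead nitrogen bonded to three carbons, C3, C6 and C7, and it carries no hydrogen. C6 is the other bridgehead, a methine carbon with one hydrogen, directly bonded to N8, and both fused rings contain these two atoms. The three-membered ring is an aziridine of N8, C3 and C6, with C3 as its methylene. The four-membered ring is an azetidine of N8, C6, C7 and an unlabelled quaternary carbon, with C7 as the methylene between that carbon and N8. The quaternary carbon is also the spiro centre of a cyclopropane whose other two ring atoms are unlabelled methylenes.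

C3-C6 breaks, opening the aziridine. N8-C7 breaks, opening the azetidine. C6-C7 forms, and C3-N8 rises to a double bond. At the saddle point the reacting atoms form a ring of four atoms. New in the product `[CH2:3]=[N:8][C@H:6]1[CH2:7]C12CC2` is a second cyclopropane of C6, C7 and the quaternary carbon, which makes a spiropentane. C6 now bears an imine nitrogen, N8, with two bonds to C3, a terminal methylene.

One level throughout, B3LYP-D3(BJ)/def2-SVP, geometries and harmonic frequencies included; 298.15 K, an ideal gas at 1 atm; in this class one molecule passes through the saddle point; each barrier is taken from the minimum at the reactant end of the path. A Gibbs free energy of activation adds to the electronic barrier the changes in zero-point energy, thermal enthalpy and, times minus the temperature, entropy. A correction of -3.5 kcal/mol leads from this step's barrier of 71.9 kcal/mol in electronic energy to 68.4 kcal/mol in free energy. By itself the entropy term is -0.6 kcal/mol: on one molecule's way to the saddle point, translation and nearly all rotation stay as they were. The class is counted over 151 steps: their median correction is -3.0 kcal/mol, and four in five of them fall between -4.1 kcal/mol and -1.5 kcal/mol; the step told here lies inside that range. To estimate a further step of this class, take 3.0 kcal/mol off its electronic barrier and expect to be within 1.5 kcal/mol, as for at least four in five counted steps. Here: 68.9 kcal/mol with the median correction, 68.4 kcal/mol by the calculation: 0.5 kcal/mol apart, inside the margin.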